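The forecaster's first thought on seeing `COC(=O)[C@@H]1[C@@H](OC)[C@@H:2]2[N:3]=[N:5][C@H:4]1[CH:7]=[N:6]2>>COC(=O)[C@@H]1[C@@H](OC)[CH:2]=[N:6][CH:7]=[CH:4]1.[N:5]#[N:3]` was that the azo bridge should leave as dinitrogen. As drawn, from left to right, this step is a retro-Diels-Alder loss of dinitrogen from the bicyclic adduct of an azine and an alkene.

Let us walk round the drawing slowly. C2 and C4 are the two bridgeheads of the bicycle, and three bridges of two atoms each run between them. One bridge is N3 and N5, joined by a double bond. A second is N6 and C7, also joined by a double bond, with N6 on C2 and C7 on C4. The third is a pair of saturated carbons: the one on C2 carries a methoxy group, and the one on C4 carries the ester group. What the drawing asks of us is plain. C4-N5 and N3-C2 break. N5-N3 rises to a triple bond, C4-C7 and C2-N6 rise to double bonds, and N6-C7 drops to a single bond. The product ring has six atoms, and beside it stands free dinitrogen.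

The forecaster reasoned from the driving force. Dinitrogen should be an exceptionally stable fragment to shed, and the product ring should gain two conjugated double bonds. It concluded that so exothermic a step should have an early transition state. The two breaking bonds would be stretched only modestly there, and the azo bond would only be starting to shorten.

The forecaster expected the two breaking bonds to differ. It pictured the new C4-C7 double bond drawing support from the neighbouring carbon-nitrogen pi bond. It concluded that C4-N5 should lag and stay the shorter of the two. On the other side, it expected the lone pair of N6 and the methoxy-bearing neighbour to push electron density toward N3-C2, though it was mistaken about that neighbour, a saturated carbon whose methoxy group withdraws inductively. On the forecaster's reasoning, that bond would then be the longer one at the saddle point.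

For the height of the climb, the forecaster assumed that an azo bridge in a bicyclic frame of this kind should leave readily. It judged that the ring nitrogen should shift the expected barrier only slightly.

Now we turn to the calculation, and we take the energies in turn. Unless the sentence names something else, read every energy as electronic energy at M06-2X/def2-TZVP on geometries from B3LYP-D3(BJ)/def2-SVP in the gas phase and every barrier as measured from the reactant at its lowest located minimum. The overall step comes with a reaction energy that comes to -36.3 kcal/mol in electronic energy between the separate, relaxed molecules of the two sides at M06-2X/def2-TZVP//B3LYP-D3(BJ)/def2-SVP in the gas phase. For the climb itself, the calculation gives a barrier that comes to 9.5 kcal/mol in electronic energy above the reactant at its lowest located minimum at M06-2X/def2-TZVP//B3LYP-D3(BJ)/def2-SVP in the gas phase. The blind forecast of 27.0 kcal/mol for the barrier in electronic energy above the reactant at its lowest located minimum at M06-2X/def2-TZVP//B3LYP-D3(BJ)/def2-SVP in the gas phase came out 17.5 kcal/mol too high.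

Next we go to the geometry, one bond at a time. The bond on the C4 side runs from C4-N5 at 1.52 Å at the reactant end of the path to C4-N5 at 1.88 Å at the transition state. The forecast of 2.05 Å for C4-N5 came out 0.17 Å too long. The bond on the C2 side runs from N3-C2 at 1.50 Å at the reactant end of the path to N3-C2 at 1.77 Å at the transition state. The forecast of 2.15 Å for N3-C2 came out 0.38 Å too long. Setting the pair side by side, C4-N5 at the transition state, 1.88 Å, is longer than N3-C2, 1.77 Å. The forecast that C4-N5 would stay the shorter of the two does not hold.

What motion carries the molecule across the saddle? The optimised structure has a single imaginary frequency of 499i cm-1. Within that motion, of the stretching of the two breaking bonds in the imaginary mode, C4-N5 makes up 58%, and of the stretching of the two breaking bonds in the imaginary mode, N3-C2 makes up 42%. The path has a single stage.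

Before we read the bonds, one convention goes on the board: the charges are IAO charges and the bond orders are of Wiberg's kind, in the IAO basis, at B3LYP-D3(BJ)/def2-SVP. The breaking pair stands at a C4-N5 bond order of 0.55 at the transition state and an N3-C2 bond order of 0.60. The departing unit shows an N5-N3 bond order of 2.34. The ring shows a C4-C7 bond order of 1.26 and a C2-N6 bond order of 1.26, and beside them an N6-C7 bond order of 1.58. C4-N5 has made 41% of its change in bond order, and N3-C2 has made 36% of its change in bond order. The two breaking bonds have made 38% of their change in bond order on average. The pair carries a synchronicity of 0.93 at the transition state.

Where on the path, then, does this saddle point lie? The blind forecast that the transition state would be early holds: the saddle point is early.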